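`N#C/[CH:1]=[CH:8]\[CH:3]=[CH2:9].O=C/[CH:5]=[CH:4]/Cl`

The two dienes differ in one group, and that group stands on a reacting atom. In `[CH2:9]=[CH:3]/[CH:8]=[CH:1]\C#N` C1 carries the cyano group, and in `[CH2:9]=[CH:3]/[CH:8]=[CH:1]\OC` it carries the methoxy group. The bond C1-C4 forms between this carbon and the chlorine-bearing carbon of the dienophile `O=C/[CH:5]=[CH:4]/Cl`. At the other diene end, the methylene carbon C9 carries no group, and C9-C5 forms to the carbon that bears the aldehyde group. C3-C8 rises to a double bond in the same step, and C1-C8, C3-C9 and C4-C5 drop to single bonds. In both members the reacting atoms form a ring of six atoms at the transition state, on an exo path, with the aldehyde carbonyl group s-cis to the reacting double bond C4-C5.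

From these structures the forecaster reasoned that the methoxy group would raise the diene's highest occupied orbital. It expected a small frontier-orbital gap to the electron-poor dienophile. The cyano group should lower that orbital and should leave a mismatched pair with a large frontier gap. The forecaster thought that the cyano group would also draw density from the attacking carbon C1. It reasoned that the methoxy group would stand away from the aldehyde carbon and that this placement would trim its advantage. The forecaster concluded that the methoxy member would have the lower barrier.

The level is ωB97M-V/def2-TZVP//B3LYP-D3(BJ)/def2-SVP in the gas phase and the energies are given in electronic energy, unless something else is named; a barrier is counted from the separated molecules. The blind forecast that the methoxy member would have the lower barrier holds: the barrier in electronic energy above the separated molecules at ωB97M-V/def2-TZVP//B3LYP-D3(BJ)/def2-SVP in the gas phase for the methoxy member, 21.0 kcal/mol, is lower than that for the cyano member, 25.8 kcal/mol. On the size of the gap, the blind forecast of 5.0 kcal/mol for the gap by which the methoxy member would lie below the other, both barriers taken in electronic energy above the separated molecules at ωB97M-V/def2-TZVP//B3LYP-D3(BJ)/def2-SVP in the gas phase, came out 0.2 kcal/mol too large, which counts as a hit. Set side by side, the barrier in electronic energy above the separated molecules at ωB97M-V/def2-TZVP//B3LYP-D3(BJ)/def2-SVP in the gas phase of the cyano member lies 4.8 kcal/mol above that of the methoxy member. For comparison, the barrier in electronic energy above the separated molecules at B3LYP-D3(BJ)/def2-SVP in the gas phase for the cyano member, 18.8 kcal/mol, is higher than that for the methoxy member, 13.0 kcal/mol.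

Now the transition states, bond by bond. The group stands on C1. The bond to ask about next is C1-C4. C1-C4 at the transition state of the methoxy member, 2.13 Å, is shorter than that bond at the transition state of the cyano member, 2.25 Å. The bond at the other diene end is C9-C5. C9-C5 at the transition state of the cyano member, 2.29 Å, is shorter than that bond at the transition state of the methoxy member, 2.36 Å. Within each member the two forming bonds can also be set against each other: C9-C5 at the transition state of the methoxy member, 2.36 Å, is longer than C1-C4, 2.13 Å, and C1-C4 at the transition state of the cyano member, 2.25 Å, is shorter than C9-C5, 2.29 Å.

Lengths leave open how far the bonding has come. Here the bond orders are of Wiberg's kind, in the IAO basis, at B3LYP-D3(BJ)/def2-SVP. The mean share of their change in bond order that the two forming bonds have made at the transition state of the methoxy member, 37%, and that at the transition state of the cyano member, 35%, are about the same. The transition state is early in both members. At the transition state of the cyano member, C1-C4 and C9-C5 are about equally far along. The next question is how evenly the two bonds change. The synchronicity at the transition state of the cyano member, 0.98, is larger than that at the transition state of the methoxy member, 0.86.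

The step ends at the ring products `CO[C@@H]1C=CC[C@H](C=O)[C@H]1Cl` and `N#C[C@@H]1C=CC[C@H](C=O)[C@H]1Cl`, and the reaction energy in electronic energy between the separate, relaxed molecules of the two sides at ωB97M-V/def2-TZVP//B3LYP-D3(BJ)/def2-SVP in the gas phase for the methoxy member, -44.0 kcal/mol, is lower than that for the cyano member, -40.7 kcal/mol.

Does the C9-C5 distance at the transition state go along with the barrier here?

In this pair the lower barrier in electronic energy above the separated molecules at ωB97M-V/def2-TZVP//B3LYP-D3(BJ)/def2-SVP in the gas phase goes with the longer C9-C5 distance at the transition state.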